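You keep saying "the barrier" of this step, but one saddle point seems to carry several numbers: which one is meant?

Start from the drawing, `C[O:1][C:9][CH2:5]c1ccc(C(F)(F)F)cc1>>C[O:1]/[CH:9]=[CH:5]\c1ccc(C(F)(F)F)cc1`. C9 carries a methoxy group through O1 and, as drawn, bears no hydrogen. Next to it stands C5, which bears H5, one further hydrogen and a benzene ring with a trifluoromethyl group opposite the point of attachment. Between the two sides, H5 moves across: H5-C5 breaks, H5-C9 forms, and C5-C9 rises to a double bond. As drawn, from left to right, this step is a 1,2-shift of hydrogen in a singlet carbene.

Let us put the open points as questions. How high does the saddle point of this step stand above the reactant? What becomes of that height when the kind of energy changes? And what becomes of it when the geometries stay as they are and only the level changes?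

We need a fixed reference first: barriers are counted from the minimum at the reactant end of the path; unless something else is named they are given in electronic energy, in the gas phase, at ωB97M-V/def2-TZVP//B3LYP-D3(BJ)/def2-SVP. The step then has a barrier of 24.8 kcal/mol in electronic energy above the minimum at the reactant end of the path at ωB97M-V/def2-TZVP//B3LYP-D3(BJ)/def2-SVP in the gas phase.

Now walk through the kinds of energy, one at a time, on the same structures. With zero-point energy included, the step has a barrier of 22.3 kcal/mol in electronic energy with zero-point energy above the minimum at the reactant end of the path at ωB97M-V/def2-TZVP//B3LYP-D3(BJ)/def2-SVP in the gas phase. Enthalpy is the next stop, with a barrier of 22.2 kcal/mol in enthalpy above the minimum at the reactant end of the path at ωB97M-V/def2-TZVP//B3LYP-D3(BJ)/def2-SVP in the gas phase. For free energy, the calculation arrives at a barrier of 22.6 kcal/mol in free energy (harmonic, 1 atm) above the minimum at the reactant end of the path at ωB97M-V/def2-TZVP//B3LYP-D3(BJ)/def2-SVP in the gas phase. With the low modes treated another way, the free energy comes to a barrier of 22.5 kcal/mol in free energy (low modes after Grimme, 1 atm) above the minimum at the reactant end of the path at ωB97M-V/def2-TZVP//B3LYP-D3(BJ)/def2-SVP in the gas phase.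

The standard state of a free energy for a dissolved species is the fixed reference concentration at which every species is taken to be present. Changing the standard state gives a barrier of 22.6 kcal/mol in free energy (harmonic, 1 M) above the minimum at the reactant end of the path at ωB97M-V/def2-TZVP//B3LYP-D3(BJ)/def2-SVP in the gas phase. With both changes in place, the step has a barrier of 22.5 kcal/mol in free energy (low modes after Grimme, 1 M) above the minimum at the reactant end of the path at ωB97M-V/def2-TZVP//B3LYP-D3(BJ)/def2-SVP in the gas phase.

Next, keep the geometries and change only the level. With the saddle point and the minima on both sides kept as optimised at B3LYP-D3(BJ)/def2-SVP, the barrier in electronic energy above the minimum at the reactant end of the path in the gas phase comes to 23.0 kcal/mol at B3LYP-D3(BJ)/def2-SVP, 26.4 kcal/mol at B3LYP/6-31G(d), 22.2 kcal/mol at PBE0-D3(BJ)/def2-TZVP, 24.4 kcal/mol at ωB97X-D/6-311+G(d,p) and 24.8 kcal/mol at ωB97M-V/def2-TZVP. Each of these can also be set against the level on which the geometries were optimised. First, set against B3LYP-D3(BJ)/def2-SVP, B3LYP/6-31G(d)//B3LYP-D3(BJ)/def2-SVP raises the barrier, counted from the minimum at the reactant end of the path, by 3.4 kcal/mol, both in electronic energy in the gas phase. Then, set against B3LYP-D3(BJ)/def2-SVP, PBE0-D3(BJ)/def2-TZVP//B3LYP-D3(BJ)/def2-SVP moves the barrier, counted from the minimum at the reactant end of the path, by 0.8 kcal/mol, which counts as about the same, both in electronic energy in the gas phase. And finally, set against B3LYP-D3(BJ)/def2-SVP, ωB97X-D/6-311+G(d,p)//B3LYP-D3(BJ)/def2-SVP raises the barrier, counted from the minimum at the reactant end of the path, by 1.4 kcal/mol, both in electronic energy in the gas phase.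

Where does the step lead? The step has a -46.1 kcal/mol reaction energy in electronic energy between the minima at the two ends of the path at ωB97M-V/def2-TZVP//B3LYP-D3(BJ)/def2-SVP in the gas phase. The path also has a -50.9 kcal/mol reaction energy in electronic energy between the minima at the two ends of the path at B3LYP-D3(BJ)/def2-SVP in the gas phase.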